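Look at the reaction as drawn, `C=CC[N:5]=[N+:9]=[N-:7].CC(=O)c1ccc([C:8]#[CH:2])cc1>>C=CC[n:5]1[n:9][n:7][cH:2][c:8]1-c1ccc(C(C)=O)cc1`, and find what has to be made: the new bonds are N5-C8 and N7-C2. Read the labels with care. N5 is the azide nitrogen that carries the allyl group, N7 is the terminal nitrogen of the azide, and N9 stands between them. On the alkyne, C8 carries the aryl ring with its acetyl group, and C2 carries the hydrogen. Does anything have to break? In the drawing no atom leaves the molecules. What you do find are bonds that stay and change: in the calculation, the orders of N5-N9, N9-N7 and C8-C2 go down from one end of the path to the other. The allyl and acetyl groups are drawn alike on both sides. At the transition state the reacting atoms form a ring of five atoms.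

As drawn, from left to right, this step is a 1,3-dipolar cycloaddition of an azide to an alkyne.

So what is open? How high is the barrier of this step? If you keep the structures and change only the method for the energy, what becomes of that number? And what happens when a continuum medium surrounds the molecules? You are about to meet one saddle point with several numbers attached, so keep track of what each number is.

One convention before any energy: what follows is electronic energy at ωB97M-V/def2-TZVP on geometries from B3LYP-D3(BJ)/def2-SVP in the gas phase, with each barrier counted from the separated molecules, wherever nothing else is named. For this step, the calculation finds an 18.4 kcal/mol barrier above the separated molecules, in electronic energy at ωB97M-V/def2-TZVP//B3LYP-D3(BJ)/def2-SVP in the gas phase.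

Now keep the structures as they are. What does each method say? One set of structures, the saddle point and the minima on both sides as optimised at B3LYP-D3(BJ)/def2-SVP, gives a barrier in electronic energy above the separated molecules in the gas phase of 12.4 kcal/mol at B3LYP-D3(BJ)/def2-SVP, 21.2 kcal/mol at M06-2X/def2-TZVP, 12.2 kcal/mol at PBE0-D3(BJ)/def2-SVP, 17.9 kcal/mol at ωB97X-D/6-311+G(d,p) and 18.4 kcal/mol at ωB97M-V/def2-TZVP.

How does each one compare with the method that produced the geometries? Take them one at a time. From B3LYP-D3(BJ)/def2-SVP to M06-2X/def2-TZVP//B3LYP-D3(BJ)/def2-SVP the barrier, counted from the separated molecules, rises by 8.8 kcal/mol; both barriers are in electronic energy in the gas phase. Next, from B3LYP-D3(BJ)/def2-SVP to ωB97X-D/6-311+G(d,p)//B3LYP-D3(BJ)/def2-SVP the barrier, counted from the separated molecules, rises by 5.5 kcal/mol; both barriers are in electronic energy in the gas phase. And the third: from B3LYP-D3(BJ)/def2-SVP to PBE0-D3(BJ)/def2-SVP//B3LYP-D3(BJ)/def2-SVP the barrier, counted from the separated molecules, moves by 0.2 kcal/mol: the two values count as about the same; both barriers are in electronic energy in the gas phase.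

What about the medium? Start with acetonitrile: the barrier, counted from the separated molecules, rises by 2.0 kcal/mol on the way from the gas phase into a conductor-like polarizable continuum model of acetonitrile, at B3LYP-D3(BJ)/def2-SVP, in electronic energy. The second acetonitrile model gives this: the barrier, counted from the separated molecules, moves by 1.0 kcal/mol on the way from the gas phase into the SMD (solvation model based on density) continuum model of acetonitrile, at B3LYP-D3(BJ)/def2-SVP, in electronic energy: the two values count as about the same. Now turn to toluene: the barrier, counted from the separated molecules, rises by 1.1 kcal/mol on the way from the gas phase into a conductor-like polarizable continuum model of toluene, at B3LYP-D3(BJ)/def2-SVP, in electronic energy. With the second toluene model, the barrier, counted from the separated molecules, moves by 0.3 kcal/mol on the way from the gas phase into the SMD (solvation model based on density) continuum model of toluene, at B3LYP-D3(BJ)/def2-SVP, in electronic energy: the two values count as about the same.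

Where does the step lead, once the ring is closed? The step has a reaction energy of -67.0 kcal/mol between the minima at the two ends of the path, in electronic energy at B3LYP-D3(BJ)/def2-SVP in the gas phase. It also has a reaction energy of -69.5 kcal/mol between the minima at the two ends of the path, in electronic energy at ωB97M-V/def2-TZVP//B3LYP-D3(BJ)/def2-SVP in the gas phase.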